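Begin with the groups on the reacting atoms in `O[CH:4]=[CH2:9].[H]/N=[CH:1]/[NH:7]C>>[H]/N=[CH:1]/[CH2:9][CH:4](O)[NH:7]C`. C4 bears a hydroxyl group and a double bond to the methylene end C9. C1 is bonded to the imine nitrogen and to N7, and N7 carries a methyl group. Now read across the arrow. C1-C9 forms, N7-C4 forms, N7-C1 breaks, and C4-C9 drops to a single bond. The reacting atoms make up a ring of four atoms at the transition state.

What would you predict from the drawing alone? The forecaster reasoned that the hydroxyl group would push electron density onto C9 and that C1 would be electrophilic between its two nitrogens. The forecaster expected C1-C9 to build first and N7-C1 to weaken only once that bond was substantially formed. The forecaster pictured two distinguishable stages on the path, with carbon-carbon bond formation and then nitrogen transfer. The transition state should sit roughly midway between the two ends. The forecaster inferred a figure for the barrier from the four-center geometry and the strong carbon-nitrogen bond that must break.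

Now for the calculation: unless something else is named, an energy here is an electronic energy at B3LYP-D3(BJ)/def2-SVP in the gas phase, and a barrier is counted from the complex of the two partners. The bond orders are of Wiberg's kind, in the IAO basis. Take the three bonds C1-C9, N7-C4 and N7-C1 on the way up: 2% into the stretch of the path in which the bonds change, the electronic energy at B3LYP-D3(BJ)/def2-SVP in the gas phase stands at 34.0 kcal/mol above the complex of the two partners; C1-C9 is 2.67 Å long (bond order 0.02), N7-C4 is 2.19 Å long (0.09), N7-C1 is 1.40 Å long (1.06).

Where does the transition state lie? The transition state lies at 34% of the stretch of the path in which the bonds change. The blind forecast that the transition state would be central holds: judged by how far the bond changes have come, the transition state is central.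

How high is that saddle point? The calculation finds a 63.4 kcal/mol barrier in electronic energy above the complex of the two partners at B3LYP-D3(BJ)/def2-SVP in the gas phase, next to a 61.6 kcal/mol barrier in electronic energy above the complex of the two partners at ωB97M-V/def2-TZVP//B3LYP-D3(BJ)/def2-SVP in the gas phase. The blind forecast of 42.0 kcal/mol for the barrier in electronic energy above the complex of the two partners at B3LYP-D3(BJ)/def2-SVP in the gas phase came out 21.4 kcal/mol too low.

Do the bonds change together or one after the other? Along the path N7-C1 lags behind N7-C4. On C1-C9 and N7-C1, the blind forecast that C1-C9 would change before N7-C1 along the path holds: along the path N7-C1 lags behind C1-C9. Now mark all three bonds on the path: N7-C4 is half changed at 27% of the stretch of the path in which the bonds change; C1-C9 is half changed at 45% of that stretch; N7-C1 is half changed at 66% of that stretch. The forecaster's guess that carbon-carbon bond formation would come first does not hold: along the path C1-C9 lags behind N7-C4.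

And what is the shape of the path? The blind forecast that the path would run in two stages does not hold: the path runs in one stage.

Now read C1-C9, N7-C4 and N7-C1 once more on the descent: 75% into the stretch of the path in which the bonds change, the electronic energy at B3LYP-D3(BJ)/def2-SVP in the gas phase stands at 41.6 kcal/mol above the complex of the two partners; C1-C9 is 1.65 Å long (bond order 0.91), N7-C4 is 1.49 Å long (0.92), N7-C1 is 1.82 Å long (0.40). At 75% of that stretch the path is not yet at its end: the energy there lies 43.9 kcal/mol above the minimum at the product end of the path. The step as a whole comes with a -2.3 kcal/mol reaction energy in electronic energy between the minima at the two ends of the path at B3LYP-D3(BJ)/def2-SVP in the gas phase.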